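Student: Starting from these two molecules, what happens to the bonds on the way to the four-membered ring?

Tutor: Let us begin at the reactant end of the path, with the structures as drawn: `O=[C:6]=[C:9](F)F.N#CC[C:2]#[C:3]C(F)(F)F>>N#CC[C:2]1=[C:3](C(F)(F)F)[C:9](F)(F)[C:6]1=O`. As drawn, from left to right, this step is a [2+2] cycloaddition of a ketene with an alkyne to a cyclobutenone. Take the left-hand molecule, `O=[C:6]=[C:9](F)F`. Its carbon C6 carries the oxygen through a double bond and is joined to C9 through another double bond, and C9 bears two fluorine atoms. Now the right-hand molecule, `N#CC[C:2]#[C:3]C(F)(F)F`. C2 and C3 are joined by a triple bond. C2 bears a methylene group that ends in the cyano group, and C3 bears the trifluoromethyl group. The molecule on the right of the arrow, `N#CC[C:2]1=[C:3](C(F)(F)F)[C:9](F)(F)[C:6]1=O`, has a four-membered ring, all of carbon. In it, C6 is bonded to C2, and C9 is bonded to C3. Two bonds form, C9-C3 and C6-C2. C9-C6 drops to a single bond, and C2-C3, a triple bond on the left of the arrow, is drawn as a double bond in the ring. C6 keeps its oxygen, and both fluorine atoms stay on C9.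

Questions are open about C6-C2 and C9-C3, and the path answers them. To follow these bonds along it, we fix the terms. What follows is electronic energy at B3LYP-D3(BJ)/def2-SVP in the gas phase, with each barrier counted from the complex of the two partners, wherever nothing else is named. For the bonds, bond orders are Wiberg bond orders in the IAO basis.

Where does the transition state lie on the path? The transition state lies at 14% of the stretch of the path in which the bonds change. Look at C9 and C3, and at C6 and C2: at 14% of the stretch of the path in which the bonds change, the electronic energy at B3LYP-D3(BJ)/def2-SVP in the gas phase is 12.4 kcal/mol above the complex of the two partners, with C9-C3 at 2.76 Å (bond order 0.10), C6-C2 at 1.96 Å (0.34). The height of that saddle point is the climb of the step. The calculation gives a barrier of 12.4 kcal/mol above the complex of the two partners, in electronic energy at B3LYP-D3(BJ)/def2-SVP in the gas phase. A second figure for the same climb is a barrier of 15.6 kcal/mol above the complex of the two partners, in electronic energy at ωB97M-V/def2-TZVP//B3LYP-D3(BJ)/def2-SVP in the gas phase.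

How far has each new bond come at the transition state? C6-C2 is further along than C9-C3 at the transition state.

Do the two bonds change together or one after the other? Along the path C9-C3 lags behind C6-C2. C6-C2 has made half of its change by 19% of the stretch of the path in which the bonds change, and C9-C3 has made half of its change by 63% of that stretch. The path runs in two stages through a single transition state, with no minimum between them.

Return to C9 and C3, and to C6 and C2: at 100% of the stretch of the path in which the bonds change, the electronic energy at B3LYP-D3(BJ)/def2-SVP in the gas phase is 36.0 kcal/mol below the complex of the two partners, with C9-C3 at 1.64 Å (bond order 0.88), C6-C2 at 1.50 Å (0.96). In the calculation, the path goes on beyond the point at 100% of that stretch: the energy there is still 32.5 kcal/mol above the minimum at the product end of the path. The step as a whole carries a -68.5 kcal/mol reaction energy between the minima at the two ends of the path, in electronic energy at B3LYP-D3(BJ)/def2-SVP in the gas phase.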